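The forecaster reasoned from `CC(=O)[CH:9]=[N+:3]=[N-:4].CCOC(=O)[C:8]#[CH:2]>>CCOC(=O)[C:8]1=[CH:2][N:4]=[N:3][C@@H:9]1C(C)=O` that both ends of the diazo unit should close onto the alkyne in a single transition state. As drawn, from left to right, this step is a 1,3-dipolar cycloaddition of a diazo compound to an alkyne. Partner A is `CC(=O)[CH:9]=[N+:3]=[N-:4]`, which bears N3, N4 and C9, and partner B is `[CH:2]#[C:8]C(=O)OCC`, which bears C2 and C8.

Start with what the drawing alone can tell. C9 carries the acetyl group and a hydrogen. C8 carries the ester group, and C2 carries a hydrogen. C9-C8 and N4-C2 are the two bonds that must form. The product ring has five atoms: C9, C8, C2, N4 and N3. C9-N3 drops to a single bond in the drawing. The drawn ring has a double bond between C8 and C2 and another between N3 and N4, and C9 is now a ring carbon with four single bonds.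

That much is bookkeeping. What has to be known beyond it? How hard is the closure, how long are the new bonds at the saddle point, and how far has that point come along the path?

The forecaster reasoned that the acetyl group would draw electron density away from C9, the nucleophilic end of the dipole. It reasoned that the ester group should make C2 the more electrophilic alkyne carbon. The forecaster judged the pairing of C9 with C8 to be the less natural one electronically. The forecaster expected these effects to push the barrier above that of a well-matched pair. With the matching poor, neither new bond should have a strong reason to run ahead. The forecaster assumed that the carbon-carbon bond would be a little shorter than the nitrogen-carbon bond at the saddle point. The forecaster concluded from the barrier and the long forming bonds that the transition state would be central, neither early nor late.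

Each of those claims needs a number, and the height of the climb comes first. Here the level is ωB97M-V/def2-TZVP//B3LYP-D3(BJ)/def2-SVP in the gas phase, energies are told in enthalpy and a barrier is measured from the separated molecules, save where something else is named.

What does reaching the saddle point cost each partner, and what comes back between them? The 20.9 kcal/mol of electronic energy to distort partner A, the 10.0 kcal/mol of electronic energy to distort partner B and the electronic interaction energy of -21.3 kcal/mol between them add up to the barrier of 9.6 kcal/mol in electronic energy above the separated molecules at B3LYP-D3(BJ)/def2-SVP in the gas phase. How do the frontier orbitals of the two partners face each other? The gap from the HOMO of partner A to the LUMO of partner B at B3LYP-D3(BJ)/def2-SVP, 5.5 eV, and the gap from the HOMO of partner B to the LUMO of partner A at B3LYP-D3(BJ)/def2-SVP, 5.6 eV, are about the same. Does a surrounding medium change the height? At B3LYP-D3(BJ)/def2-SVP, in electronic energy, the SMD (solvation model based on density) continuum model of acetonitrile in place of the gas phase raises the barrier, counted from the separated molecules, by 2.3 kcal/mol. At B3LYP-D3(BJ)/def2-SVP, in electronic energy, the SMD (solvation model based on density) continuum model of toluene in place of the gas phase raises the barrier, counted from the separated molecules, by 1.6 kcal/mol. And how much depends on the functional? Keeping the structures of the saddle point and of the minima on both sides as B3LYP-D3(BJ)/def2-SVP gave them, the barrier in enthalpy above the separated molecules in the gas phase is 10.1 kcal/mol at B3LYP-D3(BJ)/def2-SVP, 14.8 kcal/mol at M06-2X/6-311+G(d,p), 12.8 kcal/mol at PBE0-D3(BJ)/def2-TZVP, 13.5 kcal/mol at ωB97X-D/def2-SVP and 15.0 kcal/mol at ωB97M-V/def2-TZVP. The blind forecast of 21.0 kcal/mol for the barrier in enthalpy above the separated molecules at ωB97M-V/def2-TZVP//B3LYP-D3(BJ)/def2-SVP in the gas phase came out 6.0 kcal/mol too high.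

What energy separates the two sides of the step? The calculation assigns a -50.4 kcal/mol reaction energy at ωB97M-V/def2-TZVP//B3LYP-D3(BJ)/def2-SVP in the gas phase, in enthalpy, between the separate, relaxed molecules of the two sides to it.

Now the geometry of the saddle point, where the reacting atoms form a ring of five. The optimised structure has C9-C8 at 2.27 Å at the transition state. The forecast of 2.25 Å for C9-C8 came out 0.02 Å too short, which counts as a hit. The other new bond stands as N4-C2 at 2.14 Å. The forecast of 2.35 Å for N4-C2 came out 0.21 Å too long.

What are these lengths to be held against? The finished ring has C9-C8 at 1.49 Å at the product end of the path and N4-C2 at 1.42 Å.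

A length tells how close two atoms stand, and a sceptic still wants to know how much bonding lies between them. By bond order is meant the Wiberg bond order in the IAO basis, by charge the IAO charge, at B3LYP-D3(BJ)/def2-SVP. The forming bonds have a bond order of 0.28 for C9-C8 at the transition state and a bond order of 0.34 for N4-C2. The bonds of the partners themselves stand at a bond order of 1.28 for C9-N3, a bond order of 2.48 for C8-C2 and a bond order of 2.26 for N3-N4.

How much of the journey do those orders represent? C9-C8 has made 28% of its change in bond order. N4-C2 has made 30% of its change in bond order. On average the two forming bonds stand at 29% of their change in bond order. The blind forecast that the transition state would be central does not hold: the transition state is early.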